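A: The forecaster saw the structures and the two changing bonds, and it saw no number of the calculation. The reaction as drawn is `C1(=CC(NC1(C)C)(C)C)C(NCC(C)([N:2](Cc1sccc1)CCC[CH2:4][Br:6])C)=O>>c1ccsc1C[N+:2]1(C(CNC(=O)C2C(C)(NC(C)(C=2)C)C)(C)C)[CH2:4]CCC1.[Br-:6]`.

B: What changes between the two sides?

A: N2-C4 forms and C4-Br6 breaks. The change drawn is a ring closure in which an amine drives out bromide from its own chain.

B: What did the forecaster make of the charges?

A: It reasoned that a neutral molecule gives a separated cation and anion here. It expected this to be costly in the gas phase. The forecaster thought the attraction within the ion pair would be the main compensation.

B: And what would that mean for the two bonds?

A: The forecaster reasoned that the carbon-bromine bond would have to stretch a long way before the charge separation was repaid. It expected the new nitrogen-carbon bond to be fairly short at that point.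

B: What would move the barrier?

A: The forecaster thought the tether would permit near-backside attack. It argued that the basic nitrogen should help. The forecaster thought the two groups on that nitrogen would raise the barrier somewhat. It expected the amide hydrogen to offer the departing bromide a weak contact that would ease the growing negative charge. The forecaster thought that contact might allow slightly more stretching of the carbon-bromine bond. It judged these effects against the charge penalty to reach one figure for the barrier.

B: What stands behind the numbers?

A: The source of energies and structures is OrbMol v2 (a neural network potential). For all that comes next, barriers count from the starting minimum, as gas-phase electronic energy. Bond orders are of Wiberg's kind, computed with GFN2-xTB.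

B: How do the two sides compare?

A: This step shows a reaction energy that comes to 0.9 kcal/mol between the path's two minima, with the products still together as an ion pair.

B: How high is the saddle point?

A: The calculation gives a barrier of 26.6 kcal/mol. The blind forecast of 20.0 kcal/mol for the barrier lay 6.6 kcal/mol too low. The path was followed from one initial conformer.

B: How far have the two bonds changed there?

A: The saddle point carries a bond order of 0.34 for N2-C4 in the transition structure and a bond order of 0.53 for C4-Br6.

B: And the length of the bond to bromine?

A: The optimised structures have C4-Br6 measuring 1.95 Å at the path's reactant end. Against that stands C4-Br6 measuring 2.52 Å at the saddle point. The guess of 2.55 Å for C4-Br6 proved 0.03 Å too long.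

B: And the bond to nitrogen?

A: The computed product side has N2-C4 measuring 1.53 Å at the path's product end. Beside it stands N2-C4 measuring 2.05 Å at the transition state. The forecast of 2.05 Å for N2-C4 turned out right to the printed digit. The potential was trained to match ωB97M-V/def2-TZVPD. The uphill reaction energy belongs to the gas phase. A polar solvent stabilises the ammonium and bromide ions, and there such a ring closure runs downhill.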